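`[CH:6]#[N+:4][NH-:8].CC(=O)N(C)[CH:7]=[CH2:2]`

Student: How high is the barrier for this ring closure, and how far does the number depend on the level that is named with it?

Tutor: Begin with the bonds. C6-C2 forms and N8-C7 forms. These are the two new bonds, and no bond as drawn is broken outright. The three-atom partner is `[CH:6]#[N+:4][NH-:8]`, a chain running C6, N4, N8, with a formal positive charge on N4 and a formal negative charge on N8. The other partner is `CC(=O)N(C)[CH:7]=[CH2:2]`, whose vinyl group carries the amide nitrogen on C7 and ends in the methylene carbon C2. The chain's carbon end meets C2, and its nitrogen end meets C7. In the product `CC(=O)N(C)[C@H:7]1[NH:8][N:4]=[CH:6][CH2:2]1` the triple bond C6-N4 drops to a double bond, and C2-C7 drops to a single bond. At the saddle point the reacting atoms C6, N4, N8, C7 and C2 form a ring of five atoms.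

The saddle point and the minima on both sides were optimised at B3LYP-D3(BJ)/def2-SVP, and every other level is a single point on those structures. Two questions are open. What barrier does each level give for this step? And by how much does each of the other levels differ from the geometry's own?

A word on conventions comes before any energy: what follows is electronic energy at B3LYP-D3(BJ)/def2-SVP in the gas phase wherever nothing else is named, with each barrier counted from the separated molecules.

For the barriers, keeping the structures of the saddle point and of the minima on both sides as B3LYP-D3(BJ)/def2-SVP gave them, the barrier in electronic energy above the separated molecules in the gas phase is 2.6 kcal/mol at B3LYP-D3(BJ)/def2-SVP, 2.2 kcal/mol at PBE0-D3(BJ)/def2-SVP and 5.9 kcal/mol at ωB97X-D/6-311+G(d,p).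

The reaction energies get a paragraph of their own. With the geometry's own level the step has a -60.0 kcal/mol reaction energy in electronic energy between the separate, relaxed molecules of the two sides at B3LYP-D3(BJ)/def2-SVP in the gas phase. The next level yields a -69.2 kcal/mol reaction energy in electronic energy between the separate, relaxed molecules of the two sides at PBE0-D3(BJ)/def2-SVP//B3LYP-D3(BJ)/def2-SVP in the gas phase. The third yields a -66.0 kcal/mol reaction energy in electronic energy between the separate, relaxed molecules of the two sides at ωB97X-D/6-311+G(d,p)//B3LYP-D3(BJ)/def2-SVP in the gas phase.

Now the shifts of the barrier, in the same order of levels. As for the second level, going from B3LYP-D3(BJ)/def2-SVP to PBE0-D3(BJ)/def2-SVP//B3LYP-D3(BJ)/def2-SVP, in electronic energy in the gas phase, moves the barrier, counted from the separated molecules, by 0.4 kcal/mol, which counts as about the same. As for the third, going from B3LYP-D3(BJ)/def2-SVP to ωB97X-D/6-311+G(d,p)//B3LYP-D3(BJ)/def2-SVP, in electronic energy in the gas phase, raises the barrier, counted from the separated molecules, by 3.4 kcal/mol.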